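Which bonds have to be made and which broken in `CC(C)(C)[C:8]#[N+:7][CH2-:5].CO[C:3]#[CH:1]>>CO[C:3]1=[CH:1][CH2:5][N:7]=[C:8]1C(C)(C)C`?

The step drawn here, read from left to right, is a 1,3-dipolar cycloaddition of a nitrile ylide to an alkyne. Two bonds form, C8-C3 and C5-C1, and no bond breaks outright.

What does the ylide bring to these bonds? In `[CH2-:5][N+:7]#[C:8]C(C)(C)C` a tert-butyl group stands on C8, C8 shares a triple bond with N7, and N7 is joined to the methylene end C5. N7 bears the formal positive charge and C5 the formal negative charge.

What does the alkyne bring? In `[CH:1]#[C:3]OC` C3 and C1 share a triple bond. C3 carries a methoxy group through its oxygen, and C1 carries one hydrogen.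

Which end of the alkyne meets which end of the ylide? C3 goes to C8 and C1 goes to C5. The methoxy group and the tert-butyl group end up on neighbouring ring atoms.

What does the product look like? In `CO[C:3]1=[CH:1][CH2:5][N:7]=[C:8]1C(C)(C)C` the atoms C3, C1, C5, N7 and C8 make a five-membered ring. C3-C1, a triple bond in the alkyne, is a double bond here. The nitrogen has a double bond to the carbon bearing the tert-butyl group, and the formal charges are gone.

The geometries are those optimised in the gas phase, and a solvent model enters by single-point energies on them; a barrier is counted from the separated molecules; one level serves throughout, B3LYP-D3(BJ)/def2-SVP, and the energies are electronic.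

The barrier of this step is 2.6 kcal/mol in the gas phase, 4.9 kcal/mol in a conductor-like polarizable continuum model of acetonitrile: the change of medium shifts the barrier by +2.3 kcal/mol.

In the class as counted, 305 steps, the median of the shifts is +1.8 kcal/mol, and +1.1 kcal/mol to +2.6 kcal/mol is the span of eight in ten; this step, itself counted, lies within that span.

Turning to a further step of this class, to get the barrier in the conductor-like model of acetonitrile, add 1.8 kcal/mol to the one in the gas phase, the margin being 0.8 kcal/mol (so far does the span reach from its median); what the margin covers is the shift's spread among the counted steps, not a model's error.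

On the present step 2.6 kcal/mol plus 1.8 kcal/mol comes out at 4.4 kcal/mol; the barrier computed in the conductor-like model of acetonitrile is 4.9 kcal/mol, and that leaves 0.5 kcal/mol, inside the margin; the barrier in the gas phase, left as it is, lies 2.3 kcal/mol from the value computed in the conductor-like model of acetonitrile.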